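Let us begin with what stands on the board. The reactant is `C=[C:3]([C:6]#N)[C:4](=O)[N:1](C)C`. C3 is an alkene carbon: it holds a terminal methylene end by a double bond, the cyano group through C6, and the amide carbonyl carbon C4. C4 in turn bears its oxygen and the nitrogen N1, and N1 carries two methyl groups. On the product side we have `C[N:1](C)[C:6]#N` and `C=[C:3]=[C:4]=O`.

Now we read the bond changes off the two drawings. The cyano carbon ends up on nitrogen, so N1-C6 forms. C3-C6 breaks, and N1-C4 breaks. C4-C3, drawn single in the reactant, rises to a double bond in the cumulated product. The atoms N1, C4, C3 and C6 are all that take part, and at the saddle point these reacting atoms form a ring of four atoms.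

Here we need energies, and we fix our convention: what follows is electronic energy at B3LYP-D3(BJ)/def2-SVP in the gas phase wherever nothing else is named, with each barrier counted from the minimum at the reactant end of the path. The saddle point and the minima on both sides were optimised at that level, and every other level we name is a single point on those geometries.

What do we want to know? How high is the barrier for this cyano transfer at the geometry's own level? What do the other two levels give for the same saddle point? What does the dispersion term do to the barrier?

We take the barriers in turn. For the geometry's own level we write down a barrier in electronic energy above the minimum at the reactant end of the path at B3LYP-D3(BJ)/def2-SVP in the gas phase that comes to 86.1 kcal/mol. With the dispersion term left out, the calculation finds a barrier in electronic energy above the minimum at the reactant end of the path at B3LYP/def2-SVP//B3LYP-D3(BJ)/def2-SVP in the gas phase that comes to 87.2 kcal/mol. The third entry on our board is a barrier in electronic energy above the minimum at the reactant end of the path at M06-2X/def2-TZVP//B3LYP-D3(BJ)/def2-SVP in the gas phase that comes to 88.9 kcal/mol.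

The reaction energies get a paragraph of their own. In the same order of levels, we have a 53.5 kcal/mol reaction energy in electronic energy between the minima at the two ends of the path at B3LYP-D3(BJ)/def2-SVP in the gas phase. Next comes a 53.0 kcal/mol reaction energy in electronic energy between the minima at the two ends of the path at B3LYP/def2-SVP//B3LYP-D3(BJ)/def2-SVP in the gas phase. Then we note a 54.9 kcal/mol reaction energy in electronic energy between the minima at the two ends of the path at M06-2X/def2-TZVP//B3LYP-D3(BJ)/def2-SVP in the gas phase.

Only now the shifts against the geometry's own level. As for dispersion, at B3LYP-D3(BJ)/def2-SVP, in electronic energy, the D3(BJ) dispersion term lowers the barrier, counted from the minimum at the reactant end of the path, by 1.1 kcal/mol. As for the third level, in electronic energy in the gas phase, the change from B3LYP-D3(BJ)/def2-SVP to M06-2X/def2-TZVP//B3LYP-D3(BJ)/def2-SVP raises the barrier, counted from the minimum at the reactant end of the path, by 2.8 kcal/mol.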